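The groups on and next to the reacting atoms can be read from the step as drawn: `COC[C@@]1(C)C[C@@H:9]2[CH:3]=[N:7][C@@:1]1(C)[N:5]=[N:2]2>>COC[C@@]1(C)C[CH:9]=[CH:3][N:7]=[C:1]1C.[N:2]#[N:5]`. The step drawn here, read from left to right, is a retro-Diels-Alder loss of dinitrogen from the bicyclic adduct of an azine and an alkene. C1 carries a methyl group, and the ring carbon next to it carries a further methyl group and a methoxymethyl group. C9 carries one hydrogen and is bonded to a ring methylene, which links it to that substituted ring carbon. C3 carries one hydrogen and N7 none. The reactant `COC[C@@]1(C)C[C@@H:9]2[CH:3]=[N:7][C@@:1]1(C)[N:5]=[N:2]2` is bicyclic, with C1 and C9 as its bridgeheads and three bridges of two atoms between them: N5 and N2 with a double bond, C3 and N7 with a double bond, and the substituted carbon with the methylene. C1 and C9 are drawn with defined configuration in the reactant, and neither has a stereo mark in the product. Two bonds break: C1-N5 and N2-C9. N5 and N2 leave as dinitrogen, `[N:2]#[N:5]`, and N5-N2 rises to a triple bond. C1-N7 rises to a double bond, C9-C3 rises to a double bond, and C3-N7 drops to a single bond. The other product, `COC[C@@]1(C)CC=CN=C1C`, is monocyclic, and its ring has six atoms, five carbons and one nitrogen. The two levels differ in how the energy is computed, not in the structures: the geometries are those of B3LYP-D3(BJ)/def2-SVP; by reaction energy is meant the difference between the separate, relaxed molecules of the two sides; the energies are electronic, in the gas phase. At B3LYP-D3(BJ)/def2-SVP this step's reaction energy is -32.6 kcal/mol; at B3LYP-D3(BJ)/def2-TZVP it is -38.5 kcal/mol; that is a shift of -5.9 kcal/mol. Within the class, over 538 counted steps, the median shift is -5.9 kcal/mol, with eight of ten between -6.4 kcal/mol and -5.3 kcal/mol; among those counted, this step lies inside that span. For a further step of this class, its reaction energy at B3LYP-D3(BJ)/def2-SVP less 5.9 kcal/mol stands for the one at B3LYP-D3(BJ)/def2-TZVP, with a margin of 0.6 kcal/mol, that span's farthest reach from its median; that margin is on the change of level alone. Worked on this step, -32.6 kcal/mol less 5.9 kcal/mol makes -38.5 kcal/mol: the value at B3LYP-D3(BJ)/def2-TZVP, to the tenth.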